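What does the saddle point look like when a four-carbon chain bearing a nitro group meets an unsaturated aldehyde?

The reaction as drawn is `O=[N+]([O-])/[CH:2]=[CH:8]/[CH:3]=[CH2:4].C[C:9](C)=[CH:7]C=O>>C[C:9]1(C)[C@H:2]([N+](=O)[O-])[CH:8]=[CH:3][CH2:4][C@@H:7]1C=O`.

As drawn, from left to right, this step is a Diels-Alder reaction.

Partner A is `[CH2:4]=[CH:3]/[CH:8]=[CH:2]/[N+](=O)[O-]`, which bears C2, C3, C4 and C8, and partner B is `C[C:9](C)=[CH:7]C=O`, which bears C7 and C9. In partner A, the nitro group sits on C2, at one end of the chain, and C4 is a methylene end. In partner B, C9 carries two methyl groups and C7 carries the formyl group.

Which bonds have to change? Two bonds form, C4-C7 and C2-C9, and a six-membered ring closes. C4-C3, C8-C2 and C7-C9 each drop to a single bond, while C3-C8 rises to a double bond. The product keeps the nitro group on C2 and the formyl group on C7.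

How long are the new bonds at the saddle point? The optimised structure has lengths of 2.17 Å for C4-C7 and 2.35 Å for C2-C9 at the transition state.

How far has each new bond come? Bond orders are Wiberg bond orders in the IAO basis and charges are IAO charges, at B3LYP-D3(BJ)/def2-SVP. In the calculation, the bond order of C2-C9 at the transition state, 0.30, is smaller than that of C4-C7, 0.39. Measured against the product, C4-C7 has covered 39% of the way to its product bond order at the transition state, and C2-C9 has covered 31% of the way to its product bond order.

What has happened meanwhile to the older bonds? Partner A shows a bond order of 1.43 for C4-C3, a bond order of 1.42 for C8-C2 and a bond order of 1.43 for C3-C8. Partner B shows a bond order of 1.36 for C7-C9.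

Where between reactant and product does this point lie? The two forming bonds have made 35% of their change in bond order on average, and the transition state is early. Does an intermediate interrupt the way? The path runs in one stage.

Which partner's HOMO stands closer to the other's LUMO? Here, the gap from the HOMO of partner B to the LUMO of partner A at B3LYP-D3(BJ)/def2-SVP, 3.9 eV, is smaller than the gap from the HOMO of partner A to the LUMO of partner B at B3LYP-D3(BJ)/def2-SVP, 5.8 eV.

How high is the barrier? What follows is electronic energy at ωB97M-V/def2-TZVP on geometries from B3LYP-D3(BJ)/def2-SVP in the gas phase, with each barrier counted from the separated molecules, wherever nothing else is named. In the calculation the climb comes to a 19.5 kcal/mol barrier above the separated molecules, in electronic energy at ωB97M-V/def2-TZVP//B3LYP-D3(BJ)/def2-SVP in the gas phase.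

What does it cost to bend each partner into shape? At the smaller basis, the electronic distortion energy of partner B at B3LYP-D3(BJ)/def2-SVP in the gas phase, 12.9 kcal/mol, is smaller than that of partner A, 21.1 kcal/mol. The balance for that level is this: the 21.1 kcal/mol of electronic energy to distort partner A, the 12.9 kcal/mol of electronic energy to distort partner B and the electronic interaction energy of -21.6 kcal/mol between them add up to the barrier of 12.4 kcal/mol in electronic energy above the separated molecules at B3LYP-D3(BJ)/def2-SVP in the gas phase.

Where does the step end? Its end point lies at a -42.1 kcal/mol reaction energy between the separate, relaxed molecules of the two sides, in electronic energy at ωB97M-V/def2-TZVP//B3LYP-D3(BJ)/def2-SVP in the gas phase.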